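The forecaster thought of a Cope elimination on seeing the amine oxide. The starting material is `C[N+:4](C)([O-:7])[CH2:5][CH2:1]C1CC1`: N4 carries two methyl groups, the oxygen O7 and a two-carbon chain, C5 then C1, and C1 carries a cyclopropyl ring. N4 bears the formal plus charge and O7 the formal minus. Out come two neutral molecules, the hydroxylamine `C[N:4](C)[OH:7]` and the alkene `[CH2:5]=[CH:1]C1CC1`. The bookkeeping is short: H1-O7 forms, H1-C1 breaks, C5-N4 breaks and C1-C5 rises to a double bond.

The forecaster reasoned that O7 would act as a strong internal base and take H1 from C1 in one concerted step. It argued that the cost should lie in bending the chain into a cyclic arrangement and in stretching two bonds at once. The cyclopropyl ring was expected to give only slight help to the growing double bond, so the barrier should stay close to that of an ordinary dialkyl amine oxide. The forecaster assumed that the ring would trim that ordinary barrier a little. For the geometry, the forecaster reasoned that the strong base would pull on H1 readily, while C5-N4 would have to lengthen considerably to release the amine. Both bond changes were expected to be substantial yet incomplete, so the forecaster concluded that the transition state should be central.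

Anyone planning this elimination asks next what the step costs. What follows is electronic energy at ωB97M-V/def2-TZVP on geometries from B3LYP-D3(BJ)/def2-SVP in the gas phase wherever nothing else is named, with each barrier counted from the reactant at its lowest located minimum. The balance of the whole step is a reaction energy of 6.3 kcal/mol in electronic energy between the separate, relaxed molecules of the two sides at ωB97M-V/def2-TZVP//B3LYP-D3(BJ)/def2-SVP in the gas phase. The climb comes out as a barrier in electronic energy above the reactant at its lowest located minimum at ωB97M-V/def2-TZVP//B3LYP-D3(BJ)/def2-SVP in the gas phase that comes to 29.3 kcal/mol. The blind forecast of 26.0 kcal/mol for the barrier in electronic energy above the reactant at its lowest located minimum at ωB97M-V/def2-TZVP//B3LYP-D3(BJ)/def2-SVP in the gas phase lies 3.3 kcal/mol under the calculated value.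

Now the structure at the top of that climb, which carries a single imaginary frequency of 1173i cm-1. Of the stretching of the three forming and breaking bonds in the imaginary mode, H1-O7 makes up 51%, and of the stretching of the three forming and breaking bonds in the imaginary mode, H1-C1 makes up 48%. Of the stretching of the three forming and breaking bonds in the imaginary mode, C5-N4 makes up 0%.

Turning to the lengths, the bond to nitrogen comes up for inspection. C5-N4 begins with a C5-N4 distance of 1.52 Å at the reactant end of the path and moves to a C5-N4 distance of 2.05 Å at the transition state. The forecast of 1.95 Å for C5-N4 is 0.10 Å shorter than the calculated value and counts as a hit.

The hydrogen is the other half of the job. H1-C1 opens with an H1-C1 distance of 1.10 Å at the reactant end of the path and goes to an H1-C1 distance of 1.35 Å at the transition state. H1 ends up on O7 with an H1-O7 distance of 0.97 Å at the product end of the path, and on the way there the path passes an H1-O7 distance of 1.27 Å at the transition state. The forecast of 1.25 Å for H1-O7 is 0.02 Å shorter than the calculated value and counts as a hit.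

Lengths alone leave open how much bonding remains at each site, and for that a chemist turns to charges and bond orders. Charges are IAO charges and bond orders are Wiberg bond orders in the IAO basis, at B3LYP-D3(BJ)/def2-SVP. The oxygen starts out as O7 with a charge of -0.72 e at the reactant end of the path and moves to O7 with a charge of -0.49 e at the transition state. The nitrogen starts out as N4 with a charge of 0.29 e at the reactant end of the path and moves to N4 with a charge of 0.12 e at the transition state. The migrating atom starts out as H1 with a charge of 0.12 e at the reactant end of the path and moves to H1 with a charge of 0.24 e at the transition state.

The bonds being made and broken show a bond order of 0.42 for H1-O7, a bond order of 0.46 for H1-C1 and a bond order of 0.42 for C5-N4. The new alkene link shows a bond order of 1.35 for C1-C5. Set against each bond's full change, H1-O7 stands at 51% of its change in bond order, H1-C1 stands at 53% of its change in bond order and C5-N4 stands at 54% of its change in bond order. The blind forecast that the transition state would be central holds: the transition state is central.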